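In `CC(C)[C:4]#[N+:9][O-:6]` the carbon C4 bears an isopropyl group and is drawn with a triple bond to N9, which carries a formal positive charge; the terminal oxygen O6 on N9 carries the formal negative charge. In `CO[C:8](C)=[CH2:5]` the carbon C8 bears a methoxy group and a methyl group, and its double-bond partner C5 is an unsubstituted methylene end. The product `CO[C@@:8]1(C)[C:4](C(C)C)=[N:9][O:6][CH2:5]1` shows how the two molecules are joined. C4-C8 forms, and O6-C5 forms. In the drawn structures C4-N9 drops to a double bond and C8-C5 drops to a single bond. The carbon that carries the isopropyl group thus becomes bonded to the carbon that carries both the methoxy and the methyl group, while the oxygen becomes attached to the methylene carbon. C8 ends with four different neighbours and is a stereocentre in the product. The product ring as drawn has five members. At the saddle point the reacting atoms C4, N9, O6, C5 and C8 form a ring of five atoms. The saddle point and the minima on both sides were optimised at B3LYP-D3(BJ)/def2-SVP in the gas phase, and every other level enters as a single point on these structures. How high is the barrier of this step, and what does the ring closure give back? A convention comes before the numbers: unless something else is named, an energy here is an electronic energy at B3LYP-D3(BJ)/def2-SVP in the gas phase, and a barrier is counted from the separated molecules. For the geometry's own level the calculation finds a barrier in electronic energy above the separated molecules at B3LYP-D3(BJ)/def2-SVP in the gas phase that comes to 15.3 kcal/mol. The product side is described by a reaction energy in electronic energy between the separate, relaxed molecules of the two sides at B3LYP-D3(BJ)/def2-SVP in the gas phase that comes to -35.7 kcal/mol. What do the other levels give for the same step? The next level is named by the same functional and another basis set, and its result is a barrier in electronic energy above the separated molecules at B3LYP-D3(BJ)/6-31G(d)//B3LYP-D3(BJ)/def2-SVP in the gas phase that comes to 13.4 kcal/mol. As for the shift, set against B3LYP-D3(BJ)/def2-SVP, B3LYP-D3(BJ)/6-31G(d)//B3LYP-D3(BJ)/def2-SVP lowers the barrier, counted from the separated molecules, by 1.8 kcal/mol, both in electronic energy in the gas phase. Its counterpart for the whole step is a reaction energy in electronic energy between the separate, relaxed molecules of the two sides at B3LYP-D3(BJ)/6-31G(d)//B3LYP-D3(BJ)/def2-SVP in the gas phase that comes to -39.6 kcal/mol. The third level yields a barrier in electronic energy above the separated molecules at M06-2X/6-31G(d)//B3LYP-D3(BJ)/def2-SVP in the gas phase that comes to 18.8 kcal/mol. Here, set against B3LYP-D3(BJ)/def2-SVP, M06-2X/6-31G(d)//B3LYP-D3(BJ)/def2-SVP raises the barrier, counted from the separated molecules, by 3.6 kcal/mol, both in electronic energy in the gas phase. The step as a whole has a reaction energy in electronic energy between the separate, relaxed molecules of the two sides at M06-2X/6-31G(d)//B3LYP-D3(BJ)/def2-SVP in the gas phase that comes to -45.7 kcal/mol. The fourth level comes with a barrier in electronic energy above the separated molecules at M06-2X/def2-TZVP//B3LYP-D3(BJ)/def2-SVP in the gas phase that comes to 23.8 kcal/mol. The two sides are then separated by a reaction energy in electronic energy between the separate, relaxed molecules of the two sides at M06-2X/def2-TZVP//B3LYP-D3(BJ)/def2-SVP in the gas phase that comes to -37.8 kcal/mol. For this level, set against B3LYP-D3(BJ)/def2-SVP, M06-2X/def2-TZVP//B3LYP-D3(BJ)/def2-SVP raises the barrier, counted from the separated molecules, by 8.5 kcal/mol, both in electronic energy in the gas phase.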